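What barrier does the step `COC[C@H:6]1[CH2:2][C@H:8]2[CH:9]=[CH:7][C@@H:3]1[CH:10]=[CH:5]2>>COC[CH:6]=[CH2:2].[cH:8]1[cH:9][cH:7][cH:3][cH:10][cH:5]1` face, how long are its two breaking bonds at the transition state, and where along the path does that transition state lie?

On seeing the structures, the forecaster thought that the cage would shed a two-carbon bridge as an alkene and that the six remaining carbons would close into an arene. As drawn, from left to right, this step is a retro-Diels-Alder loss of an alkene from a bicyclooctadiene to an arene.

The drawing supplies the ground for the answer. The reactant is a bicyclic cage with two bridgehead carbons, C8 and C3. Three bridges of two carbons join them. One bridge holds C9 and C7, joined by a double bond, and another holds C5 and C10, also joined by a double bond. The third bridge holds C2 and C6 and has no double bond. C2 is a methylene carbon, and C6 carries the methoxymethyl group. The cage contains a six-membered ring with two double bonds. In the labelled drawing its atoms run C8, C9, C7, C3, C10, C5 and back to C8. The two bonds that break are C8-C2 and C3-C6. As they break, C6-C2 rises to a double bond. The alkene that leaves is `C=CCOC`, and the ring that stays behind is `c1ccccc1`.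

The forecaster reasoned that the driving force would be unusually large, because the ring would gain the stabilization of an arene. The forecaster argued that a strongly exothermic step should have its transition state displaced toward the reactant side. Both breaking bonds would then need only a moderate stretch before that stabilization began to pay off. The forecaster pictured both bonds at the transition state as still short of a nearly severed bond. The barrier should accordingly be comparatively low for a step that breaks bonds. The methoxymethyl group was thought to give mild help to partial radical or polar character at C6. C3-C6 should therefore be the longer of the two bonds at the transition state, and the forecaster judged the difference to be modest because the substituent would stand one carbon away from the forming double bond. The forecaster concluded that the transition state would be early.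

The calculation comes next, beginning with the energies. Turning to these, unless something else is named, an energy here is an electronic energy at ωB97M-V/def2-TZVP on geometries from B3LYP-D3(BJ)/def2-SVP in the gas phase, and a barrier is counted from the reactant at its lowest located minimum. The optimised saddle point has a single imaginary frequency of 544i cm-1, and along the path the bonds change in one stage. Between the two sides of the equation stands a reaction energy of 0.6 kcal/mol in electronic energy between the separate, relaxed molecules of the two sides at ωB97M-V/def2-TZVP//B3LYP-D3(BJ)/def2-SVP in the gas phase. At this level the step is about thermoneutral, not strongly exothermic as the forecaster had expected. The climb to the saddle point comes to a barrier of 36.7 kcal/mol in electronic energy above the reactant at its lowest located minimum at ωB97M-V/def2-TZVP//B3LYP-D3(BJ)/def2-SVP in the gas phase. The blind forecast of 33.0 kcal/mol for the barrier in electronic energy above the reactant at its lowest located minimum at ωB97M-V/def2-TZVP//B3LYP-D3(BJ)/def2-SVP in the gas phase was 3.7 kcal/mol too low.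

Now the two breaking bonds. The bond to the methylene carbon appears as C8-C2 at 1.57 Å at the reactant end of the path, then as C8-C2 at 2.07 Å at the transition state. The forecast of 2.17 Å for C8-C2 was 0.10 Å too long, which counts as a hit. The bond to the carbon bearing the methoxymethyl group appears as C3-C6 at 1.58 Å at the reactant end of the path, then as C3-C6 at 2.11 Å at the transition state. The forecast of 2.28 Å for C3-C6 was 0.17 Å too long. Side by side, C8-C2 at the transition state, 2.07 Å, is shorter than C3-C6, 2.11 Å.

How far have the bonds come at that point? Answering takes a measure of bond change, and here charges are IAO charges and bond orders are Wiberg bond orders in the IAO basis, at B3LYP-D3(BJ)/def2-SVP. The bond order of C8-C2 at the transition state, 0.50, and that of C3-C6, 0.47, are about the same. The two carbons of the departing bridge are joined by C6-C2 with a bond order of 1.38 at the transition state. The two drawn double bonds of the ring show C9-C7 with a bond order of 1.68 and C10-C5 with a bond order of 1.68. At one bridgehead the ring bonds carry C8-C9 with a bond order of 1.20 and C8-C5 with a bond order of 1.19. At the other they carry C7-C3 with a bond order of 1.20 and C3-C10 with a bond order of 1.20. One bridgehead charge runs from -0.11 e on C8 at the reactant end of the path to -0.10 e on C8 at the transition state. The other runs from -0.12 e on C3 at the reactant end of the path to -0.11 e on C3 at the transition state.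

In terms of progress, C8-C2 stands at 47% of its change in bond order, and C3-C6 stands at 50% of its change in bond order. The two breaking bonds have made 49% of their change in bond order on average. At the transition state, C3-C6 and C8-C2 are about equally far along. For the motion across the saddle point, C8-C2 makes up 56% of the stretching of the two breaking bonds in the imaginary mode, and C3-C6 makes up 44% of the stretching of the two breaking bonds in the imaginary mode. The blind forecast that the transition state would be early does not hold: the saddle point is central.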